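The forecaster could see two drawn structures, the list of bonds that change, and the names of the level and the medium; no energy, length or charge of the calculation was available to it. The reaction is `[N-:9]=[N+:3]=[N-:5].C[CH:4](C)[F:8]>>C[CH:4](C)[N:9]=[N+:3]=[N-:5].[F-:8]`. As drawn, a linear anion of three nitrogen atoms meets a secondary alkyl fluoride whose central carbon C4 bears two methyl groups, one hydrogen and F8. N9-C4 forms and C4-F8 breaks, and fluoride leaves as a free anion. For what follows, partner A is `[N-:9]=[N+:3]=[N-:5]`, which bears N3, N5 and N9, and partner B is `C[CH:4](C)[F:8]`, which bears C4 and F8.

The forecaster reasoned that the terminal nitrogen would approach C4 opposite to the fluorine and that the fluorine would depart in the same step. It reasoned that the two methyl groups would hamper the approach, but that they would also steady the positive charge developing on the carbon. Fluoride was thought to be a poor leaving group, since its bond to carbon should be short and strong and would have to be stretched before giving way. On this the forecaster based its expected barrier, counted from the complex in which the two partners are already associated. For the geometry, the forecaster argued that a nucleophile and a leaving group not unlike in basicity should share the carbon about evenly. Both partial bonds were expected to be stretched beyond their normal values, and the forecaster judged that the transition state would be central.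

The geometry comes before any energy. The optimised path starts with C4-F8 at 1.43 Å at the reactant end of the path and ends with N9-C4 at 1.50 Å at the product end of the path. Between these ends, the saddle point has N9-C4 at 2.17 Å at the transition state. For this new contact, the forecast of 2.05 Å for N9-C4 is 0.12 Å shorter than the calculated value and counts as a hit. The bond to fluorine stands there as C4-F8 at 2.09 Å. The forecast of 1.95 Å for C4-F8 is 0.14 Å shorter than the calculated value and counts as a hit.

How far each bond has come is a matter of bond orders, and a convention is needed: the charges are IAO charges and the bond orders are of Wiberg's kind, in the IAO basis, at B3LYP-D3(BJ)/ma-def2-SVP (with p functions on hydrogen). By this count, N9-C4 has made 33% of its change in bond order at the transition state, while C4-F8 has made 69% of its change in bond order. Averaged, the two forming and breaking bonds have made 51% of their change in bond order on average. On the position of the saddle point along the path, the blind forecast that the transition state would be central holds: the saddle point is central.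

The energies need their convention as well: the level is ωB97M-V/def2-TZVP//B3LYP-D3(BJ)/ma-def2-SVP (with p functions on hydrogen) in a conductor-like polarizable continuum model of acetonitrile and the energies are given in electronic energy, unless something else is named; a barrier is counted from the complex of the two partners; the geometries were optimised in that medium too. The functional matters for the height counted from the complex: with the saddle point and the minima on both sides kept as optimised at B3LYP-D3(BJ)/ma-def2-SVP (with p functions on hydrogen), the barrier in electronic energy above the complex of the two partners in a conductor-like polarizable continuum model of acetonitrile comes to 30.3 kcal/mol at B3LYP-D3(BJ)/ma-def2-SVP (with p functions on hydrogen), 32.1 kcal/mol at B3LYP-D3(BJ)/def2-TZVP, 36.2 kcal/mol at PBE0-D3(BJ)/def2-TZVP, 38.2 kcal/mol at ωB97X-D/def2-TZVP and 36.9 kcal/mol at ωB97M-V/def2-TZVP. The reference value of this discussion is a barrier of 36.9 kcal/mol in electronic energy above the complex of the two partners at ωB97M-V/def2-TZVP//B3LYP-D3(BJ)/ma-def2-SVP (with p functions on hydrogen) in a conductor-like polarizable continuum model of acetonitrile. Against this height, the blind forecast of 25.0 kcal/mol for the barrier in electronic energy above the complex of the two partners at ωB97M-V/def2-TZVP//B3LYP-D3(BJ)/ma-def2-SVP (with p functions on hydrogen) in a conductor-like polarizable continuum model of acetonitrile lies 11.9 kcal/mol under the calculated value.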